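`N[c:2]1[cH:3][c:5](N)[nH][c:1]1N`

What has to change before this step counts as done? One bond has to be made: C1-C5 forms, and that is the only new bond in the drawing. No bond is cut. The starting material `N[c:2]1[cH:3][c:5](N)[nH][c:1]1N` is a five-membered ring with one ring nitrogen, which carries a hydrogen and links C1 and C5; amino groups stand on C1, C2 and C5, and C3 carries the only hydrogen on a ring carbon. In the product `N[C:2]1=[CH:3][C@:5]2(N)N[C@:1]12N` the new bond joins the two carbons that flank the ring nitrogen, so the drawing now holds a three-membered ring of C1, C5 and that nitrogen, joined along the new bond to a four-membered ring of C1, C2, C3 and C5. The double bond that remains in the drawing lies between C2 and C3. At the saddle point the reacting atoms C1 and C5 form a ring of three atoms with the bridging nitrogen.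

So much can be read from the structures. What cannot be read from them? How high is the climb to that saddle point? How does the product compare in energy with the starting ring? And how does each answer move when the level of theory is changed while the geometries are kept? Before any energy is named, its convention has to be fixed: barriers are counted from the minimum at the reactant end of the path; unless something else is named they are given in electronic energy, in the gas phase, at B3LYP-D3(BJ)/def2-SVP.

For the climb, the calculation gives a barrier in electronic energy above the minimum at the reactant end of the path at B3LYP-D3(BJ)/def2-SVP in the gas phase that comes to 81.0 kcal/mol. For the end of the path it gives a reaction energy in electronic energy between the minima at the two ends of the path at B3LYP-D3(BJ)/def2-SVP in the gas phase that comes to 70.6 kcal/mol.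

What does the next level make of the same saddle point? The calculation gives a barrier in electronic energy above the minimum at the reactant end of the path at M06-2X/def2-TZVP//B3LYP-D3(BJ)/def2-SVP in the gas phase that comes to 79.0 kcal/mol. Set against the geometry's own level, going from B3LYP-D3(BJ)/def2-SVP to M06-2X/def2-TZVP//B3LYP-D3(BJ)/def2-SVP, in electronic energy in the gas phase, lowers the barrier, counted from the minimum at the reactant end of the path, by 2.0 kcal/mol. For the product end it gives a reaction energy in electronic energy between the minima at the two ends of the path at M06-2X/def2-TZVP//B3LYP-D3(BJ)/def2-SVP in the gas phase that comes to 65.8 kcal/mol.

And the third level? Here the calculation gives a barrier in electronic energy above the minimum at the reactant end of the path at ωB97M-V/def2-TZVP//B3LYP-D3(BJ)/def2-SVP in the gas phase that comes to 78.4 kcal/mol. For the product end it gives a reaction energy in electronic energy between the minima at the two ends of the path at ωB97M-V/def2-TZVP//B3LYP-D3(BJ)/def2-SVP in the gas phase that comes to 64.6 kcal/mol. As for the shift, going from B3LYP-D3(BJ)/def2-SVP to ωB97M-V/def2-TZVP//B3LYP-D3(BJ)/def2-SVP, in electronic energy in the gas phase, lowers the barrier, counted from the minimum at the reactant end of the path, by 2.6 kcal/mol.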